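Let us begin with what we can read off the board. Here is our starting ether, `CC(=O)c1ccc([C:9]([O:5][CH2:2][CH:1]=[CH2:4])=[CH2:6])cc1`. C9 carries a benzene ring, and that ring has an acetyl group at the position opposite C9. C9 also holds O5 and is double-bonded to C6, a bare methylene end. From O5 we walk to C2, a methylene, then to C1, which bears one hydrogen, then to C4, another methylene end. Apart from the aryl ring on C9, the chain from C6 to C4 carries hydrogens alone.

Now we write the change we want to follow, with its labels: `CC(=O)c1ccc([C:9]([O:5][CH2:2][CH:1]=[CH2:4])=[CH2:6])cc1>>CC(=O)c1ccc([C:9](=[O:5])[CH2:6][CH2:4][CH:1]=[CH2:2])cc1`. C6-C4 forms and O5-C2 breaks. C9-O5 rises to a double bond, and C6-C9 drops to a single bond. C2-C1 rises to a double bond, and C1-C4 drops to a single bond. The product, `[CH2:2]=[CH:1][CH2:4][CH2:6][C:9](=[O:5])c1ccc(C(C)=O)cc1`, holds a new ketone at C9 and a terminal alkene between C1 and C2, and the acetyl group stays as it was drawn.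

Where is the fork, then? Both paths make and break the same bonds, and at each transition state the reacting atoms form a ring of six atoms. The paths go by two names. In one, the chair path, these six atoms lie roughly as in the chair form of cyclohexane. In the other, the boat path, they lie roughly as in its boat form.

The forecaster reasoned that no terminal group on the allyl part would tip the choice between the shapes. It thought that the aryl ring on C9 would act much alike in both. The forecaster argued that the chair should keep the end carbons staggered and should avoid the eclipsing of the boat. The forecaster expected that the chair transition state would lie below the boat, and it expected a somewhat reduced version of the gap seen for simple allyl vinyl ethers.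

Unless something else is named, an energy here is an electronic energy at ωB97M-V/def2-TZVP on geometries from B3LYP-D3(BJ)/def2-SVP in the gas phase and a barrier is counted from the reactant at its lowest located minimum. The blind forecast that the chair path would have the lower barrier holds: the barrier in electronic energy above the reactant at its lowest located minimum at ωB97M-V/def2-TZVP//B3LYP-D3(BJ)/def2-SVP in the gas phase on the chair path, 29.6 kcal/mol, is lower than that on the boat path, 34.4 kcal/mol. Turning to the size of the gap, the blind forecast of 5.0 kcal/mol for the gap by which the chair path would lie below the other, both barriers taken in electronic energy above the reactant at its lowest located minimum at ωB97M-V/def2-TZVP//B3LYP-D3(BJ)/def2-SVP in the gas phase, came out 0.2 kcal/mol too large, which counts as a hit.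

Let us put the two paths side by side on the board. In the calculation, the barrier in electronic energy above the reactant at its lowest located minimum at ωB97M-V/def2-TZVP//B3LYP-D3(BJ)/def2-SVP in the gas phase of the boat path lies 4.8 kcal/mol above that of the chair path, and the chair path is favoured over the boat path, of the paths computed.

Both paths end in the same ketone. For the product end of the two paths, the reaction energy in electronic energy between the reactant and the product, each at its lowest located minimum at ωB97M-V/def2-TZVP//B3LYP-D3(BJ)/def2-SVP in the gas phase on the chair path, -20.2 kcal/mol, and that on the boat path, -20.2 kcal/mol, are about the same.

Now we look inside the two transition states. Bond orders are Wiberg bond orders in the IAO basis and charges are IAO charges, at B3LYP-D3(BJ)/def2-SVP. Take the bond that opens the ether, O5-C2. The share of its change in bond order that O5-C2 has made at the boat transition state, 55%, is larger than that at the chair transition state, 48%. Next we compare the two drawn bond changes within the boat. At the boat transition state, C6-C4 is less advanced than O5-C2. As for where the saddle point stands along each path, the transition state is central in both paths.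

We turn to the charges, beginning with the methylene end of the vinyl part. For C6, the calculation has -0.30 e on C6 at the chair transition state and -0.32 e on C6 at the boat transition state. For the remaining quantities we have on the board, the two paths are about the same in the share of its change in bond order that C6-C4 has made, the charge on O5, the charge on C2 and the charge on C4, all at the transition state.

To close, we write a second pair of barriers beside the first, and the barrier in electronic energy above the reactant at its lowest located minimum at B3LYP-D3(BJ)/def2-SVP in the gas phase on the chair path, 24.7 kcal/mol, is lower than that on the boat path, 28.8 kcal/mol.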